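`[H]/N=C\[N:4]([C-:2]=[NH2+])/[C:5](C)=N\[H]>>[H]\N=C/[N:4]=[C:2](N)/[C:5](C)=N\[H]` Read off the drawing, the reactant has a central nitrogen carrying three carbon groups: a formimidoyl group, an acetimidoyl group with its methyl, and a carbon with a formal negative charge double-bonded to a positive amino nitrogen. In the product the acetimidoyl group sits on that carbon, which now bears a neutral amino group. C2-C5 forms and C5-N4 breaks.

Atom by atom, the IAO charge, at B3LYP-D3(BJ)/def2-SVP, in e at the reactant end of the path, then at the transition state, then at the product end: C2 -0.12, 0.07, 0.24; C5 0.28, 0.27, 0.17; N4 -0.16, -0.24, -0.37.

C2 is the carbon drawn with the formal negative charge in the reactant, next to the positive amino nitrogen on one side and the central nitrogen on the other. The computed charges show that among the labelled atoms C2 has become more positive by 0.19 e on the way to the transition state, more than any other.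

Again reactant end, transition state, product end of the path: the Wiberg orders (IAO basis, at B3LYP-D3(BJ)/def2-SVP) of the bonds that change: C2-C5 0.01, 0.63, 0.97; C5-N4 1.02, 0.61, 0.02; C2-N4 1.25, 1.32, 1.63.

C5 is the imine carbon of the acetimidoyl group, holding the methyl group, and it is the atom that changes its partner from the central nitrogen N4 to the neighbouring carbon. With C2, N4 and C5 as the corners of a three-membered ring at the transition state, of the bonds that form or break, C2-C5, which forms, has come furthest at the transition state, 64% of its change in bond order, and C5-N4, which breaks, least, 42%.

Over the bonds that form or break (C2-C5 and C5-N4), and not over those that only change their order, the synchronicity at the transition state comes to 0.79; at 1 all of them would have gone through the same share of their change in bond order.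

The transition state has a single imaginary frequency of 433i cm-1; of the stretching of the two forming and breaking bonds in that mode C5-N4 makes up the largest share, 59%.

C2 keeps its link to N4 throughout, drawn single in the reactant and double in the product, and it takes on the acetimidoyl carbon as a new neighbour. The Wiberg orders of an atom's own changing bonds, summed at the reactant end of the path, then at the transition state, then at the product end: C2 (C2-C5 and C2-N4): 1.26, 1.95, 2.60, with a value at the transition state that is neither its lowest nor its highest by as much as 0.10.

For this move of the acetimidoyl group from nitrogen to carbon the calculation gives a barrier of 36.5 kcal/mol in electronic energy above the minimum at the reactant end of the path at ωB97M-V/def2-TZVP//B3LYP-D3(BJ)/def2-SVP in the gas phase.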